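Look at the groups around the reacting atoms in this step: `COC(=O)O[C:4]#[C:5][CH2:8][O:6][CH:7]=[CH2:9]>>COC(=O)O[C:4]([CH2:9][CH:7]=[O:6])=[C:5]=[CH2:8]`. The step drawn here, read from left to right, is a propargyl Claisen-type [3,3]-sigmatropic rearrangement to an allene. What is the molecule on the left? It is a methyl carbonate whose single-bonded ester oxygen sits on C4, one end of the carbon-carbon triple bond C5-C4. At the other end of that triple bond, C5 carries the methylene carbon C8, and C8 is bonded to O6, the oxygen of a vinyl ether. O6 is also bonded to C7, which holds one hydrogen and is double-bonded to the methylene end C9. And what is the molecule on the right? It is an allene with C5 as its middle carbon, double-bonded to C4 and to C8. C8 is a methylene end here. C4 bears the carbonate oxygen and the methylene carbon C9, and C9 leads to C7, an aldehyde carbon with O6 as its oxygen. Which bonds differ between the two sides? C9-C4 is the new bond, and O6-C8 is lost. C7-O6 rises to a double bond, C9-C7 drops to a single bond, and C8-C5 rises to a double bond. C5-C4 is drawn triple on the left and double on the right. Reaction energies are differences between the reactant and the product, each at its lowest located minimum; the energies are electronic, in the gas phase; one set of geometries, optimised at B3LYP-D3(BJ)/def2-SVP, serves both levels. The reaction energy of this step is -29.3 kcal/mol at B3LYP/def2-SVP, -30.7 kcal/mol at B3LYP-D3(BJ)/def2-SVP; the shift is -1.4 kcal/mol. Among the 197 steps counted for this class, shifts run from -3.2 kcal/mol to -0.1 kcal/mol in eight cases of ten, with a median of -1.7 kcal/mol; this step is among those counted and lies inside that span. On a further step of the class, the estimate of the reaction energy at B3LYP-D3(BJ)/def2-SVP is the value at B3LYP/def2-SVP less 1.7 kcal/mol, usually to within 1.6 kcal/mol (how far the span above reaches from its median); the margin tells how well the one level can stand in for the other in this class, not how accurate either is. For this step the rule yields -29.3 kcal/mol less 1.7 kcal/mol, that is -31.0 kcal/mol; at B3LYP-D3(BJ)/def2-SVP the calculation gives -30.7 kcal/mol; the difference, 0.3 kcal/mol, is inside the margin.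

How often such an estimate holds was counted on some computed cases of the class; for further cases it may hold less often.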